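Bonds to make and break, in `COC[C@H:8]([CH:6]=[CH2:2])[O:5][C:9]#[N:7]>>COC/[CH:8]=[CH:6]/[CH2:2][N:7]=[C:9]=[O:5]`: N7-C2 forms and O5-C8 breaks. As drawn, from left to right, this step is a [3,3]-sigmatropic rearrangement of an allylic cyanate or thiocyanate to an isocyanate or isothiocyanate.

The reactant, `[CH2:2]=[CH:6][C@@H:8](COC)[O:5][C:9]#[N:7]`, is an open chain with no ring in it. Its one stereocentre is C8, which carries four different things: a hydrogen, a methoxymethyl group, a vinyl group made of C6 and C2, and the oxygen O5. That oxygen links C8 to a cyano group, in which C9 is triple-bonded to N7. C9 bears nothing apart from O5 and N7, and N7 bears nothing apart from C9. At the other end of the reacting stretch, C2 is a methylene end with two hydrogens, and C6 has one hydrogen. The methoxymethyl group stays on C8 throughout and takes no part in the bond changes.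

Read along the chain, C2, C6, C8, O5, C9 and N7 are linked in a line by five bonds, and the step joins the two ends of that line. Four of the five bonds that remain or are lost change in a set way: C8-C6 rises to a double bond, C6-C2 drops to a single bond, C9-O5 rises to a double bond, and N7-C9 drops to a double bond. At the saddle point, these reacting atoms form a ring of six atoms.

The product, `COC/[CH:8]=[CH:6]/[CH2:2][N:7]=[C:9]=[O:5]`, is again an open chain, now with a trans double bond at C8 and C6, with C2 bearing the nitrogen, and with an isocyanate group in which C9 holds double bonds to N7 and O5. C8 is no longer a stereocentre.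

Geometries from B3LYP-D3(BJ)/def2-SVP; on them electronic energies in the gas phase, barriers from the reactant at its lowest located minimum. At M06-2X/def2-TZVP this step's barrier is 20.3 kcal/mol, at ωB97M-V/def2-TZVP 18.0 kcal/mol: a move by -2.3 kcal/mol. Its class, 165 steps computed alike, has a median of -2.2 kcal/mol for that change, with eight of ten from -2.8 kcal/mol to -1.1 kcal/mol: this step lies inside that span. In eight of ten or more of these steps the class's median, added to the barrier at M06-2X/def2-TZVP, gave the barrier at ωB97M-V/def2-TZVP to within 1.1 kcal/mol: on a next step of the class computed alike allow for that much. For this step too the sum came within the allowance: 18.1 kcal/mol, 0.1 kcal/mol from its barrier at ωB97M-V/def2-TZVP; taken as it is, the barrier at M06-2X/def2-TZVP misses that at ωB97M-V/def2-TZVP by 2.3 kcal/mol; this step is itself among the 165 steps counted.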